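Which bonds have to be made and broken in `COC[C@H](C)[CH:6]=[O+:1][BH3-:4]>>COC[C@H](C)[CH2:6][O:1][BH2:4]`? As drawn, from left to right, this step is a hydride shift from boron to carbon in the Lewis adduct of a borane and a carbonyl compound. You make H4-C6 and you break B4-H4, as H4 passes from B4 to C6. What are you looking at on the left? O1 carries a formal plus charge and is double-bonded to C6, and it is also bound to B4, which carries a formal minus charge and three hydrogens, H4 among them. C6 holds one hydrogen of its own and is joined to a stereocentre bearing a methyl group and a methoxymethyl arm. And on the right? C6-O1 drops to a single bond, C6 holds two hydrogens, the former H4 among them, and B4 is left with two hydrogens. Both formal charges are gone.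

Every barrier is taken from the reactant at its lowest located minimum; one level serves throughout, B3LYP-D3(BJ)/def2-SVP, and the energies are electronic; a solvent model enters by single points alone, on the geometries optimised in the gas phase. For this step the calculation gives a barrier of 15.6 kcal/mol in the gas phase and of 18.9 kcal/mol in a conductor-like polarizable continuum model of acetonitrile; that makes a shift of +3.3 kcal/mol. Taking the 257 counted steps of the class together, this change of medium moves the barrier by +2.8 kcal/mol in the median; +2.0 kcal/mol to +3.4 kcal/mol covers eight of ten steps; this step, itself counted, lies within that span. If a further step of this class is in question, the estimate of the barrier in the conductor-like model of acetonitrile is the value in the gas phase plus 2.8 kcal/mol; that estimate has a margin of 0.8 kcal/mol, the farthest that the span runs from its median; the margin is as wide as the shift scatters in the class and says nothing of a model's accuracy. Worked through for this step, 15.6 kcal/mol plus 2.8 kcal/mol equals 18.4 kcal/mol, and the calculation in the conductor-like model of acetonitrile has 18.9 kcal/mol; the gap, 0.5 kcal/mol, lies inside the margin; with nothing added the gap would be 3.3 kcal/mol.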